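Take the reaction as drawn, `[CH:6]#[N+:9][CH2-:3].C[C:8]#[C:2]C1OCCO1>>C[C:8]1=[C:2](C2OCCO2)[CH2:3][N:9]=[CH:6]1`, and start with the groups on the reacting atoms. As drawn, from left to right, this step is a 1,3-dipolar cycloaddition of a nitrile ylide to an alkyne. What sits on the ylide `[CH:6]#[N+:9][CH2-:3]`? C6 carries one hydrogen and a triple bond to N9, and N9, with its formal positive charge, links C6 to C3, a methylene carbon with the formal negative charge. And on the alkyne `C[C:8]#[C:2]C1OCCO1`? C8 bears a methyl group, and C2 bears a dioxolane ring, five-membered and joined through its carbon between the two oxygens. Which bonds must form? Two: C6-C8 forms and C3-C2 forms, each joining one end of the ylide to one end of the alkyne. What is new in the product `C[C:8]1=[C:2](C2OCCO2)[CH2:3][N:9]=[CH:6]1`? A second five-membered ring, running through C8, C2, C3, N9 and C6. In it, C8-C2 is drawn double, where the alkyne has it triple; C6 now bears a double bond to N9; and the formal charges are gone. Gas phase, electronic energies, barriers from the complex of the two partners; the geometries come from B3LYP-D3(BJ)/def2-SVP. 13.4 kcal/mol at B3LYP-D3(BJ)/def2-SVP, 13.7 kcal/mol at ωB97M-V/def2-TZVP: this step's barrier moves by +0.3 kcal/mol between the two. Its class, 42 steps computed alike, has a median of +1.2 kcal/mol for that change, with eight of ten from +0.4 kcal/mol to +1.8 kcal/mol: this step lies under the lower end of that span. The barrier at ωB97M-V/def2-TZVP of a next step computed alike is estimated by its barrier at B3LYP-D3(BJ)/def2-SVP with the class's median added, give or take 0.8 kcal/mol: it held in eight of ten or more of these steps. Taken as it is, this step's barrier at B3LYP-D3(BJ)/def2-SVP misses the one at ωB97M-V/def2-TZVP by 0.3 kcal/mol; with the median added it reads 14.6 kcal/mol and misses by 0.9 kcal/mol: outside the allowance; on this step the median added makes the miss larger, not smaller. The 42 steps counted include this step.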